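`C/[CH:2]=[CH:8]/[CH:7]=[CH:4]/Cl.O=C(C(F)(F)F)[CH:9]=[CH2:5]`

Six carbon atoms, C2, C8, C7, C4, C9 and C5, make up the ring of reacting atoms at the saddle point, and every bond that changes lies in it. The diene `C/[CH:2]=[CH:8]/[CH:7]=[CH:4]/Cl` carries a methyl group on C2 and a chlorine atom on C4. The alkene `O=C(C(F)(F)F)[CH:9]=[CH2:5]` has the trifluoroacetyl group on C9 and an unsubstituted methylene end at C5. The two ends of the diene meet the two ends of the alkene: C2-C5 forms and C4-C9 forms. Within the diene, C2-C8 drops to a single bond and C7-C4 drops to a single bond, while C8-C7 rises to a double bond. In the alkene, C5-C9 drops to a single bond. The product `C[C@H:2]1[CH:8]=[CH:7][C@@H:4](Cl)[C@H:9](C(=O)C(F)(F)F)[CH2:5]1` is a cyclohexene in which chlorine and the trifluoroacetyl group stand on neighbouring carbon atoms and the methyl group stands on the carbon next to the methylene group. The diene reacts in its s-cis form, and the saddle point located is the exo one.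

The saddle point and the minima on both sides were optimised at B3LYP-D3(BJ)/def2-SVP in the gas phase; every other level enters as a single point on those structures. How high is the barrier at the geometry's own level? What does each of the other levels give for it? By how much does each differ from the starting level?

A convention is needed for the energies: what follows is electronic energy at B3LYP-D3(BJ)/def2-SVP in the gas phase wherever nothing else is named, with each barrier counted from the separated molecules. The optimisation level yields a barrier of 6.8 kcal/mol in electronic energy above the separated molecules at B3LYP-D3(BJ)/def2-SVP in the gas phase. The same functional name without the dispersion term comes next, in two basis sets. One single point gives a barrier of 17.8 kcal/mol in electronic energy above the separated molecules at B3LYP/def2-SVP//B3LYP-D3(BJ)/def2-SVP in the gas phase. The other gives a barrier of 18.1 kcal/mol in electronic energy above the separated molecules at B3LYP/6-31G(d)//B3LYP-D3(BJ)/def2-SVP in the gas phase. Then comes a barrier of 11.6 kcal/mol in electronic energy above the separated molecules at M06-2X/6-311+G(d,p)//B3LYP-D3(BJ)/def2-SVP in the gas phase. The remaining pair of levels shares one functional name, and the calculation finds a barrier of 11.7 kcal/mol in electronic energy above the separated molecules at ωB97X-D/def2-SVP//B3LYP-D3(BJ)/def2-SVP in the gas phase and a barrier of 15.8 kcal/mol in electronic energy above the separated molecules at ωB97X-D/def2-TZVP//B3LYP-D3(BJ)/def2-SVP in the gas phase.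

The reaction energies are taken in the same order. The geometry's own level has a reaction energy in electronic energy between the separate, relaxed molecules of the two sides at B3LYP-D3(BJ)/def2-SVP in the gas phase that comes to -44.9 kcal/mol. The two single points that leave out the dispersion term give a reaction energy in electronic energy between the separate, relaxed molecules of the two sides at B3LYP/def2-SVP//B3LYP-D3(BJ)/def2-SVP in the gas phase that comes to -33.9 kcal/mol and a reaction energy in electronic energy between the separate, relaxed molecules of the two sides at B3LYP/6-31G(d)//B3LYP-D3(BJ)/def2-SVP in the gas phase that comes to -33.6 kcal/mol. Computed next is a reaction energy in electronic energy between the separate, relaxed molecules of the two sides at M06-2X/6-311+G(d,p)//B3LYP-D3(BJ)/def2-SVP in the gas phase that comes to -47.0 kcal/mol. The last pair supplies a reaction energy in electronic energy between the separate, relaxed molecules of the two sides at ωB97X-D/def2-SVP//B3LYP-D3(BJ)/def2-SVP in the gas phase that comes to -51.9 kcal/mol and a reaction energy in electronic energy between the separate, relaxed molecules of the two sides at ωB97X-D/def2-TZVP//B3LYP-D3(BJ)/def2-SVP in the gas phase that comes to -43.6 kcal/mol.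

Now the shifts of the barrier. As for the dispersion term, at B3LYP-D3(BJ)/def2-SVP, in electronic energy, the D3(BJ) dispersion term lowers the barrier, counted from the separated molecules, by 11.0 kcal/mol. Set against B3LYP-D3(BJ)/def2-SVP, B3LYP/6-31G(d)//B3LYP-D3(BJ)/def2-SVP raises the barrier, counted from the separated molecules, by 11.3 kcal/mol, both in electronic energy in the gas phase. Set against B3LYP-D3(BJ)/def2-SVP, M06-2X/6-311+G(d,p)//B3LYP-D3(BJ)/def2-SVP raises the barrier, counted from the separated molecules, by 4.8 kcal/mol, both in electronic energy in the gas phase. Set against B3LYP-D3(BJ)/def2-SVP, ωB97X-D/def2-SVP//B3LYP-D3(BJ)/def2-SVP raises the barrier, counted from the separated molecules, by 4.9 kcal/mol, both in electronic energy in the gas phase. Set against B3LYP-D3(BJ)/def2-SVP, ωB97X-D/def2-TZVP//B3LYP-D3(BJ)/def2-SVP raises the barrier, counted from the separated molecules, by 9.0 kcal/mol, both in electronic energy in the gas phase.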